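`OC[c:9]1[n:8][n:10][cH:1][n:11][n:5]1.[CH:7]#[CH:2]>>OC[C@:9]12[N:8]=[N:10][C@H:1]([N:11]=[N:5]1)[CH:2]=[CH:7]2`

`OC[c:9]1[n:8][n:10][cH:1][n:11][n:5]1.CO[C:2]#[CH:7]>>CO[C:2]1=[CH:7][C@:9]2(CO)[N:8]=[N:10][C@H:1]1[N:11]=[N:5]2`

The pair shown is made of two reactions of a single class: each time, from left to right as drawn, a Diels-Alder reaction of an azine with an alkyne.

One thing changes between the two drawings: the hydrogen on C2 of the hydrogen member is a methoxy group in the methoxy member. On the left-hand side of each reaction stand two molecules. One is a six-membered ring of four nitrogens and two carbons, running C9, N8, N10, C1, N11, N5, with a hydroxymethyl group on C9 and a hydrogen on C1. The other is the alkyne, C7-C2. On the right-hand side stands one molecule, a bicycle with C9 and C1 as its bridgeheads, linked by three two-atom bridges: N8-N10, N5-N11 and C7-C2. Two bonds form, C9-C7 and C1-C2, and no bond is gone outright. C9-N5, C9-N8, N11-C1 and N10-C1 drop to single bonds. N5-N11 and N8-N10 rise to double bonds. C7-C2 drops from a triple to a double bond. The methoxy group sits through its oxygen on C2 on both sides, which puts it on an atom of the new bond C1-C2.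

Two reaction energies within 1.0 kcal/mol of each other are too close to call; otherwise the more negative one is named as the lower; the four reaction energies are computed at B3LYP-D3(BJ)/def2-SVP for the gas phase; right-hand side less left-hand side, taken between the separate, relaxed molecules of the two sides: that is either member's reaction energy; the four numbers rest on the structures optimised at B3LYP-D3(BJ)/def2-SVP, on which the harmonic frequencies are computed at the same level; free energy is meant at 298.15 K, with each molecule as an ideal gas at 1 atm; two molecules end as one in both reactions: translation and rotation are given up for vibration, a loss of entropy that the free energy counts and the electronic energy does not.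

The reaction energies in electronic energy are -43.0 kcal/mol (the hydrogen member) and -49.5 kcal/mol (the methoxy member); the two differ by 6.5 kcal/mol, with the methoxy member the lower.

In free energy the hydrogen member shows a reaction energy of -27.2 kcal/mol, the methoxy member one of -31.3 kcal/mol: the methoxy member is lower in reaction energy by 4.1 kcal/mol.

The methoxy member's reaction energy less the hydrogen member's equals the energy of an exchange on paper, in which the methoxy member's reaction runs forwards and the hydrogen member's backwards.

The shifts from electronic energy to free energy are +15.8 kcal/mol (the hydrogen member) and +18.2 kcal/mol (the methoxy member); that takes the difference from -6.5 kcal/mol to -4.1 kcal/mol: a change of 2.4 kcal/mol.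

In this class, where 100 pairs of 84 reactions are counted, 1.0 kcal/mol is the median size of a difference's change, 16.9 kcal/mol that of a reaction energy's shift; in eight pairs out of ten the change is 1.6 kcal/mol or less; 82 pairs can be ranked in electronic energy, and in free energy the ranking is unchanged in 77, reversed in none and lost, as too close, in 5; this pair is one of the pairs counted for the class.

For one more pair from the class, the difference in free energy can be put equal to the one in electronic energy, a rule that is off by 1.6 kcal/mol or less eight times out of ten; of the 82 ranked pairs the ranking survives in 77; a difference changes by 1.0 kcal/mol in the median, a reaction energy on its own shifts by 16.9 kcal/mol: at least twice as much; agreement between the two settings is counted; the accuracy of the harmonic treatment is a separate matter.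

This pair's own difference changes by 2.4 kcal/mol between the two settings, outside the rule's 1.6 kcal/mol; and the methoxy member keeps the lower reaction energy from electronic energy to free energy.

How often such an estimate holds was counted on some computed cases of the class; for further cases it may hold less often.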